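Starting from the groups at the reacting atoms, as drawn: `C1C[N+:3]([O-:2])=[CH:7]C1.C[N:9]=[CH2:6]>>C[N:9]1[C@H:7]2CCC[N:3]2[O:2][CH2:6]1`. The step drawn here, read from left to right, is a 1,3-dipolar cycloaddition of a nitrone to an imine. The nitrone `C1C[N+:3]([O-:2])=[CH:7]C1` is a five-membered ring made of N3, C7 and three methylene carbons. N3 bears the formal positive charge and, outside the ring, O2 with the formal negative charge. C7 is double-bonded to N3, bears one hydrogen, and has a ring methylene group as its other neighbour. N3 also has a ring methylene group as its remaining neighbour. The imine `C[N:9]=[CH2:6]` is open-chain: N9 bears a methyl group and is double-bonded to C6, a methylene end with two hydrogens. Neither partner has any other functional group at the reacting atoms.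

Two bonds form, both between the partners. C7-N9 forms, joining the ring carbon of the nitrone to the imine nitrogen. O2-C6 forms, joining the nitrone oxygen to the imine carbon. C7-N3 drops to a single bond, and N9-C6 drops to a single bond. In the calculation, the transition state is exo, and at this saddle point the reacting atoms form a ring of five atoms.

The product `C[N:9]1[C@H:7]2CCC[N:3]2[O:2][CH2:6]1` has a new five-membered ring of N3, O2, C6, N9 and C7, fused to the original ring at the C7-N3 bond. The formal charges on N3 and O2 are gone. C7 now bears N9, N3, a ring methylene group and one hydrogen, and is drawn as a stereocentre. C6 is a methylene group between O2 and N9, and N9 bears C6, C7 and its methyl group.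

Gas phase, electronic energies, barriers from the separated molecules; the geometries come from B3LYP-D3(BJ)/def2-SVP. Between B3LYP-D3(BJ)/def2-SVP and ωB97M-V/def2-TZVP this step's barrier moves by +2.6 kcal/mol: from 7.8 kcal/mol to 10.4 kcal/mol. Over 47 steps of the class, computed alike, that change has a median of +3.1 kcal/mol; its middle eight tenths run from +2.1 kcal/mol to +4.1 kcal/mol: this step lies inside that span. Add the class's median to a barrier at B3LYP-D3(BJ)/def2-SVP: in eight of ten or more of these steps the sum lay within 1.0 kcal/mol of the barrier at ωB97M-V/def2-TZVP; on a next step of the class allow for as much. For this step too the sum came within the allowance: 10.9 kcal/mol, 0.5 kcal/mol from its barrier at ωB97M-V/def2-TZVP; without the median added the miss is 2.6 kcal/mol; this step is one of the 47 steps counted.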